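`COC(=O)c1ccc([C:6]2=[C:4](C#N)[C@H:3]3O[C@@H:8]2[CH:7]=[CH:1]3)cc1`

Which bonds have to be made and broken, C3-C4 and C8-C6 among them? Read them off the reaction as drawn: `COC(=O)c1ccc([C:6]2=[C:4](C#N)[C@H:3]3O[C@@H:8]2[CH:7]=[CH:1]3)cc1>>COC(=O)c1ccc([C:6]#[C:4]C#N)cc1.o1[cH:3][cH:1][cH:7][cH:8]1`. As drawn, from left to right, this step is a retro-Diels-Alder loss of an alkyne from a 7-oxanorbornadiene to a furan.

Start with the reactant. You have a six-membered ring of carbon atoms, running C3, C4, C6, C8, C7, C1 and back to C3, and one oxygen atom bridges C3 and C8. Where are the double bonds? There are two of them in that ring, C6-C4 and C1-C7.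

What sits at the reacting atoms? C6 carries a benzene ring, and that benzene ring bears a methyl ester group in the para position. C4 carries a cyano group. C3 and C8 each carry one hydrogen and the bridging oxygen, and C1 and C7 each carry one hydrogen.

Now, what has to change? C3-C4 breaks and C8-C6 breaks. That is the whole list of bonds lost, and no bond forms between atoms that were apart in the reactant. Everything else is a change of order between atoms already joined, and the two carbon-oxygen bonds at the bridge stay in place.

What do you end up with? You get two molecules. In the first, C6-C4 rises to a triple bond, with the benzene ring still on C6 and the cyano group still on C4. The second is a five-membered ring made of the oxygen, C3, C1, C7 and C8: C3-C1 rises to a double bond, C7-C8 rises to a double bond, and C1-C7 drops to a single bond.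

Geometries from B3LYP-D3(BJ)/def2-SVP; on them electronic energies in the gas phase, barriers from the reactant at its lowest located minimum. From B3LYP-D3(BJ)/def2-SVP to B3LYP-D3(BJ)/def2-TZVP this step's barrier goes from 32.8 kcal/mol to 31.5 kcal/mol: by -1.3 kcal/mol. Of its class 153 steps are computed alike: for them that move has a median of -1.6 kcal/mol, and eight of ten lie between -2.4 kcal/mol and -1.2 kcal/mol: this step lies inside that span. Add the class's median to a barrier at B3LYP-D3(BJ)/def2-SVP: in eight of ten or more of these steps the sum lay within 0.8 kcal/mol of the barrier at B3LYP-D3(BJ)/def2-TZVP; on a next step of the class allow for as much. This step's own sum, 31.2 kcal/mol, misses its barrier at B3LYP-D3(BJ)/def2-TZVP by 0.3 kcal/mol: within the allowance. This step's barrier is better taken from ωB97M-V/def2-TZVP, which on the same geometries gives 39.7 kcal/mol.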